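`CC(=O)c1ccc([C:3]2=[C:9](Cl)[C:4](=[O:1])[C:7](=[O:5])[O:8]2)cc1>>CC(=O)c1ccc([C:3]([C:9](Cl)=[C:4]=[O:1])=[O:8])cc1.[C-:7]#[O+:5]`

`COC(=O)C[C:3]1=[C:9](Cl)[C:4](=[O:1])[C:7](=[O:5])[O:8]1>>COC(=O)C[C:3]([C:9](Cl)=[C:4]=[O:1])=[O:8].[C-:7]#[O+:5]`

As drawn, from left to right, either reaction is a loss of carbon monoxide from a furan-2,3-dione to an alpha-oxoketene.

The ring that reacts is the same in the 4-acetylphenyl member and the (methoxycarbonyl)methyl member: five atoms, O8, C3, C9, C4 and C7, with one oxygen and four carbons. C7 bears the carbonyl oxygen O5 and C4 bears the carbonyl oxygen O1. C9 carries chlorine and is double-bonded to C3. In both reactions O8-C7 and C7-C4 break, and no bond is drawn between atoms that were apart. C7 leaves the ring with O5 as carbon monoxide, and C7-O5 rises to a triple bond. In what remains, O8-C3 rises to a double bond, C9-C3 drops to a single bond and C4-C9 rises to a double bond. The open-chain product thus has a ketone carbonyl at C3 and a ketene unit running from C9, which keeps its chlorine, through C4 to O1.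

The one group that is changed stands on C3. This atom keeps its neighbours and is directly bonded to O8, an atom that loses a bond. In the 4-acetylphenyl member, C3 carries a benzene ring directly, with the acetyl group para to C3. In the (methoxycarbonyl)methyl member, a methylene carbon joins C3 to a methyl ester group. No atom of either group belongs to a bond that breaks.

The kind of energy and the level stay the same throughout: electronic energy, at B3LYP-D3(BJ)/def2-SVP; gaps of 1.0 kcal/mol or less are left uncalled; the two barriers have the same kind of zero: the reactant at its lowest located minimum; no structure is optimised anew in the solvent model: the geometries are the gas-phase ones.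

In the gas phase one finds a barrier of 35.0 kcal/mol for the 4-acetylphenyl member and of 29.3 kcal/mol for the (methoxycarbonyl)methyl member; the (methoxycarbonyl)methyl member's is the lower by 5.7 kcal/mol.

For the 4-acetylphenyl member the barrier in a conductor-like polarizable continuum model of toluene is 36.5 kcal/mol, for the (methoxycarbonyl)methyl member it is 30.9 kcal/mol; the (methoxycarbonyl)methyl member's is the lower by 5.6 kcal/mol.

With the change of medium the 4-acetylphenyl member's barrier moves by +1.5 kcal/mol and the (methoxycarbonyl)methyl member's by +1.6 kcal/mol; with its sign, as the (methoxycarbonyl)methyl member's barrier less the 4-acetylphenyl member's, the gap reads -5.7 kcal/mol and then -5.6 kcal/mol: a move of 0.1 kcal/mol.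

Among 345 counted pairs that 238 reactions of the class form, a single barrier moves by a median of 1.6 kcal/mol, the gap of a pair by a median of 0.2 kcal/mol, signs left aside; eight of ten gaps stay within 0.5 kcal/mol; counted over the 196 pairs whose gap is called in the gas phase: the same order in the conductor-like model of toluene in 185, the other order in none, too close to call in 11; this pair is one of those counted.

Where a further pair of the class comes in, carry the gap over from the gas phase to the conductor-like model of toluene unchanged and allow 0.5 kcal/mol, which covers eight cases of ten; against a gap's 0.2 kcal/mol, a barrier's own median move is 1.6 kcal/mol: twice as much or more; what is counted is what the change of medium does to a pair's gap, not the error of the continuum model.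

Worked on this pair: a move of 0.1 kcal/mol, within the allowance of 0.5 kcal/mol; the pair's order holds: the (methoxycarbonyl)methyl member has the lower barrier in the gas phase and in the conductor-like model of toluene.

How often such an estimate holds was counted on some computed cases of the class; for further cases it may hold less often.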